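Let us put the reaction on the board: `Br/[CH:4]=[CH:5]/[CH:2]=[CH2:8].CCC(=O)[C:6](C)=[CH2:3]>>CCC(=O)[C@@:6]1(C)[CH2:8][CH:2]=[CH:5][C@@H:4](Br)[CH2:3]1`. Look at the groups on the reacting atoms. Bromine sits on C4, at one end of the diene, and C8 at the other end is a methylene end. In the partner, C6 carries a methyl group and a propanoyl group, and C3 is a methylene end. Reading across the arrow, C8-C6 forms and C4-C3 forms. C2-C5 rises to a double bond, while C8-C2, C5-C4 and C6-C3 each drop to a single bond. The product holds a six-membered ring of C6, C8, C2, C5, C4 and C3, with bromine on C4 and both groups on C6.

As drawn, from left to right, this step is a Diels-Alder reaction.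

The saddle point in the calculation is endo, with the propanoyl carbonyl group s-cis to the C6-C3 double bond, and its reacting atoms form a ring of six atoms. Now, when one of us says "the barrier" of this saddle point, which number is meant? Which energy do we quote, counted from where, and with which method? How far apart do the values lie, and does a continuum around the molecules move them? Let us fix one convention before we write anything down.

For this board, the setting, unless another is named: electronic energy, ωB97M-V/def2-TZVP//B3LYP-D3(BJ)/def2-SVP, the gas phase, with a barrier measured from the separated molecules. Our saddle point has a barrier of 19.1 kcal/mol in electronic energy above the separated molecules at ωB97M-V/def2-TZVP//B3LYP-D3(BJ)/def2-SVP in the gas phase.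

Now we hold the structures still and change the method alone. Keeping the structures of the saddle point and of the minima on both sides as B3LYP-D3(BJ)/def2-SVP gave them, the barrier in electronic energy above the separated molecules in the gas phase is 12.4 kcal/mol at B3LYP-D3(BJ)/def2-SVP, 24.3 kcal/mol at B3LYP/6-31G(d), 18.9 kcal/mol at M06-2X/def2-TZVP, 16.7 kcal/mol at ωB97X-D/def2-SVP and 19.1 kcal/mol at ωB97M-V/def2-TZVP. Let us take the shifts against the geometry's own level line by line. On the top line, from B3LYP-D3(BJ)/def2-SVP to B3LYP/6-31G(d)//B3LYP-D3(BJ)/def2-SVP the barrier, counted from the separated molecules, rises by 11.9 kcal/mol; both barriers are in electronic energy in the gas phase. On the next line, from B3LYP-D3(BJ)/def2-SVP to M06-2X/def2-TZVP//B3LYP-D3(BJ)/def2-SVP the barrier, counted from the separated molecules, rises by 6.5 kcal/mol; both barriers are in electronic energy in the gas phase. On the line below that, from B3LYP-D3(BJ)/def2-SVP to ωB97X-D/def2-SVP//B3LYP-D3(BJ)/def2-SVP the barrier, counted from the separated molecules, rises by 4.3 kcal/mol; both barriers are in electronic energy in the gas phase.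

What happens when we surround the molecules with a continuum? Taking the models in turn, going from the gas phase to a conductor-like polarizable continuum model of acetonitrile at B3LYP-D3(BJ)/def2-SVP, in electronic energy, moves the barrier, counted from the separated molecules, by 0.2 kcal/mol: the two values count as about the same. Next, going from the gas phase to the SMD (solvation model based on density) continuum model of acetonitrile at B3LYP-D3(BJ)/def2-SVP, in electronic energy, moves the barrier, counted from the separated molecules, by 0.5 kcal/mol: the two values count as about the same. Then, going from the gas phase to a conductor-like polarizable continuum model of toluene at B3LYP-D3(BJ)/def2-SVP, in electronic energy, moves the barrier, counted from the separated molecules, by 0.1 kcal/mol: the two values count as about the same. Finally, going from the gas phase to the SMD (solvation model based on density) continuum model of toluene at B3LYP-D3(BJ)/def2-SVP, in electronic energy, moves the barrier, counted from the separated molecules, by 0.3 kcal/mol: the two values count as about the same.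

Where does the step lead once it has passed the saddle point? The step has a reaction energy that comes to -37.7 kcal/mol in electronic energy between the minima at the two ends of the path at ωB97M-V/def2-TZVP//B3LYP-D3(BJ)/def2-SVP in the gas phase. It also shows a reaction energy that comes to -33.8 kcal/mol in electronic energy between the minima at the two ends of the path at B3LYP-D3(BJ)/def2-SVP in the gas phase.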